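Shown `CN1[CH2:5][C:6](c2ccccc2)=[C:9](C)[CH2:7]1>>Cn1[cH:5][c:6](-c2ccccc2)[c:9](C)[cH:7]1.[H][H]`, the forecaster reasoned that H5 on C5 and H7 on C7 would depart as a pair and join each other. The step drawn here, read from left to right, is a loss of dihydrogen from a five-membered ring (a 1,4-elimination across the ring).

What can the drawing itself settle? C5 and C7 are the two saturated carbons of the ring, each bonded to the ring nitrogen, and they stand on either side of the C6-C9 double bond. C6 carries the phenyl group, C9 carries a methyl group, and a second methyl group sits on the nitrogen; all three stay where they are. Three drawn bonds change: H5-H7 forms, while H5-C5 and C7-H7 break. That much is plain from the atoms, but the drawing is silent on the cost of the step, on the distances at its saddle point and on where that saddle point stands along the path. Each of these has to be asked about separately.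

On cost, the forecaster reasoned that two carbon-hydrogen bonds would be breaking against a hydrogen-hydrogen bond that was only partly made, and that this mismatch would set the barrier. It argued that the two hydrogens would also have to bend out of their bonds inside a cyclic arrangement. On distances, the forecaster expected both carbon-hydrogen bonds to be clearly stretched at the saddle point. The hydrogen-hydrogen distance should have closed to a bonding contact still longer than in free dihydrogen. The forecaster concluded that the transition state would be central since the breaking bonds should still be partly intact and the forming bond unfinished.

The sensible place to begin checking is the pair of bonds before anything happens. What are they like at the start? The reactant has H5-C5 measuring 1.12 Å at the reactant end of the path and C7-H7 measuring 1.12 Å. What length does the bond at C7 reach at the saddle point? The optimised structure has C7-H7 measuring 1.51 Å at the transition state. The forecast of 1.45 Å for C7-H7 was 0.06 Å too short, which counts as a hit. One bond says nothing about its partner across the ring, and the other side needs its own check. H5-C5 at the transition state, 1.50 Å, and C7-H7, 1.51 Å, are about the same. And how close have the departing hydrogens come to each other? The saddle point shows H5-H7 measuring 1.11 Å at the transition state. The forecast of 0.97 Å for H5-H7 was 0.14 Å too short. For scale, the path ends with H5-H7 measuring 0.76 Å at the product end of the path.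

A distance is only a proxy for bonding, so what remains of each bond has to be asked separately. The bond orders are of Wiberg's kind, in the IAO basis and the charges are IAO charges, at B3LYP-D3(BJ)/def2-SVP. On that measure the saddle point has an H5-C5 bond order of 0.48 at the transition state, a C7-H7 bond order of 0.47 and an H5-H7 bond order of 0.40. Does anything happen among the ring atoms at the same moment? There the structure has a C6-C9 bond order of 1.56, a C5-C6 bond order of 1.18 and a C9-C7 bond order of 1.20.

Do the hydrogens carry charge as they approach each other? The calculation assigns a charge of 0.09 e on H5 at the reactant end of the path and a charge of -0.02 e on H5 at the transition state. Its partner has a charge of 0.09 e on H7 at the reactant end of the path and a charge of -0.03 e on H7 at the transition state. The carbons they leave deserve the same check. The first of them has a charge of -0.13 e on C5 at the reactant end of the path and a charge of -0.09 e on C5 at the transition state. The second has a charge of -0.13 e on C7 at the reactant end of the path and a charge of -0.09 e on C7 at the transition state.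

How far has each bond gone on its way from one end of the path to the other? H5-C5 stands at 48% of its change in bond order, and C7-H7 stands at 49% of its change in bond order. At the transition state, C7-H7 and H5-C5 are about equally far along. H5-H7 stands at 40% of its change in bond order at the transition state. Do the bonds move as one along the path, or one after another? Along the path C7-H7 and H5-C5 change together, and along the path C7-H7 and H5-H7 change together. The path runs in one stage. The three forming and breaking bonds have made 46% of their change in bond order on average at the transition state. The blind forecast that the transition state would be central holds: the transition state is central.

Only the cost remains to be asked about, and an energy means nothing until its terms are fixed. Unless something else is named, an energy here is an electronic energy at ωB97X-D/def2-TZVP on geometries from B3LYP-D3(BJ)/def2-SVP in the gas phase, and a barrier is counted from the minimum at the reactant end of the path. How do the two ends of the path compare? The step as drawn has a reaction energy of 6.4 kcal/mol in electronic energy between the minima at the two ends of the path at ωB97X-D/def2-TZVP//B3LYP-D3(BJ)/def2-SVP in the gas phase. And how high is the saddle point above the start? The climb comes out as a barrier of 49.6 kcal/mol in electronic energy above the minimum at the reactant end of the path at ωB97X-D/def2-TZVP//B3LYP-D3(BJ)/def2-SVP in the gas phase. The blind forecast of 45.0 kcal/mol for the barrier in electronic energy above the minimum at the reactant end of the path at ωB97X-D/def2-TZVP//B3LYP-D3(BJ)/def2-SVP in the gas phase was 4.6 kcal/mol too low.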